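`[CH3:6][OH:8].C[C:5](C)=[N:2]c1cc(F)cc(F)c1>>[CH2:6]=[O:8].C[CH:5](C)[NH:2]c1cc(F)cc(F)c1`

`[CH3:6][OH:8].C[C:5](C)=[N:2]c1c(F)c(F)c(F)c(F)c1F>>[CH2:6]=[O:8].C[CH:5](C)[NH:2]c1c(F)c(F)c(F)c(F)c1F`

Taken from left to right as drawn, the one reaction is an uncatalysed transfer of two hydrogens from an alcohol to an imine and so is the other.

The single change between the two structures lies in the ring on N2: the 3,5-difluorophenyl member carries two fluorines on that ring, the pentafluorophenyl member five. Three ring hydrogens of the 3,5-difluorophenyl member are fluorines in the pentafluorophenyl member: those on the two ring carbons next to the carbon attached to N2, and the one on the ring carbon across from it.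

On the left-hand side of each reaction stand methanol and an imine; on the right-hand side stand formaldehyde and a secondary amine. The bond changes are the same in both members. Two bonds are new on the right-hand side, H6-C5 and H8-N2. Two are gone, H6-C6 and O8-H8. C6-O8 rises to a double bond, and C5-N2 drops to a single bond.

The ring is bonded directly to N2 on both sides, on the imine nitrogen at the left and on the amine nitrogen at the right, and N2 is an atom whose bonds change. C5 is the neighbour of N2, while C6 and O8 belong to the other molecule. The fluorines stand further off, on ring carbons, and no bond to them changes.

A reaction energy is, for both members, the difference between the separate, relaxed molecules of the two sides, left-hand side subtracted from right-hand side; lower means further towards the negative; at 1.0 kcal/mol or less apart, two reaction energies are too close to call; the reaction energies compared are electronic ones, for the gas phase; structures are not part of the comparison: reactants and products are those optimised at B3LYP-D3(BJ)/def2-SVP for both levels.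

Taken at B3LYP-D3(BJ)/def2-SVP, the reaction energy is -3.4 kcal/mol in the 3,5-difluorophenyl member's case and -2.3 kcal/mol in the pentafluorophenyl member's; the two differ by 1.1 kcal/mol, with the 3,5-difluorophenyl member the lower.

At B3LYP-D3(BJ)/def2-TZVP the 3,5-difluorophenyl member shows a reaction energy of 0.1 kcal/mol, the pentafluorophenyl member one of 1.2 kcal/mol; the 3,5-difluorophenyl member's reaction energy is the lower of the two, by 1.1 kcal/mol.

The difference, the pentafluorophenyl member's reaction energy less the 3,5-difluorophenyl member's, is itself a reaction energy: that of a formal exchange, the pentafluorophenyl member's reaction run forwards and the 3,5-difluorophenyl member's run backwards.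

The shifts from B3LYP-D3(BJ)/def2-SVP to B3LYP-D3(BJ)/def2-TZVP are +3.5 kcal/mol (the 3,5-difluorophenyl member) and +3.5 kcal/mol (the pentafluorophenyl member); the difference is +1.1 kcal/mol both times: unchanged to the tenth.

For this class the count runs over 166 pairs, which draw on 154 reactions: one reaction energy shifts by 2.0 kcal/mol and a pair's difference by 0.3 kcal/mol (median sizes); in eight pairs out of ten the difference changes by 0.7 kcal/mol at most; of 111 pairs with a lower member at B3LYP-D3(BJ)/def2-SVP, that member is still the lower at B3LYP-D3(BJ)/def2-TZVP in 110, the other one in none, and the call is too close in 1; that count includes this pair.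

If a further pair from the class is to be judged, no correction is applied: the difference at B3LYP-D3(BJ)/def2-SVP is taken over at B3LYP-D3(BJ)/def2-TZVP, and eight times out of ten that misses by 0.7 kcal/mol or less; of the 111 ranked pairs the ranking survives in 110; one reaction energy alone shifts by 2.0 kcal/mol in the median, at least double the 0.3 kcal/mol of a difference; whether either level is right in itself, these counts do not say.

In this pair the difference is the same to the tenth at both settings, within the rule's 0.7 kcal/mol; the 3,5-difluorophenyl member stays the lower member, at B3LYP-D3(BJ)/def2-SVP and at B3LYP-D3(BJ)/def2-TZVP.

How often such an estimate holds was counted on some computed cases of the class; for further cases it may hold less often.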